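Your question: what does swapping the difluoromethyl group on the aldehyde for an oxazol-2-yl ring do to the barrier of this ring closure?

Let us begin with the drawing, before any number: `COC/[CH:8]=[CH:1]/[CH:6]=[CH:7]/C.FC(F)[CH:2]=[O:4]>>COC[C@H:8]1[CH:1]=[CH:6][C@@H:7](C)[O:4][C@@H:2]1C(F)F`. The diene `C/[CH:7]=[CH:6]/[CH:1]=[CH:8]/COC` has two ends, C8 and C7. C8 carries a methoxymethyl group and C7 carries a methyl group. The aldehyde `[O:4]=[CH:2]C(F)F` has the difluoromethyl group on its carbonyl carbon C2. The aldehyde of the second reaction, `[O:4]=[CH:2]c1ncco1`, has an oxazol-2-yl ring on that same carbon, joined through the ring carbon between nitrogen and oxygen. The diene is the same in both reactions. Two bonds form: C8-C2 and C7-O4. C2-O4 drops to a single bond, C8-C1 and C6-C7 drop to single bonds, and C1-C6 rises to a double bond, so a six-membered ring with one oxygen closes. Notice where the change sits: directly on C2, an atom that takes on a new bond, with O4 right next to it.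

What would one expect from these structures alone? The forecaster reasoned that the group on C2 would govern the barrier through how good an acceptor it makes the carbonyl. The forecaster argued that the two fluorines would pull density inductively and give up no conjugation when C2 pyramidalizes. It thought that the oxazol-2-yl ring would withdraw too, but conjugation with the carbonyl should stabilize the separated aldehyde, and part of that should be lost as C2 rehybridizes. The forecaster expected the difluoromethyl member to have the lower barrier, and it guessed how wide the gap would be.

Unless something else is named, an energy here is an electronic energy at ωB97M-V/def2-TZVP on geometries from B3LYP-D3(BJ)/def2-SVP in the gas phase and a barrier is counted from the separated molecules. For the order of the two members, the blind forecast that the difluoromethyl member would have the lower barrier holds: the barrier in electronic energy above the separated molecules at ωB97M-V/def2-TZVP//B3LYP-D3(BJ)/def2-SVP in the gas phase for the difluoromethyl member, 17.1 kcal/mol, is lower than that for the oxazol-2-yl member, 19.2 kcal/mol. The blind forecast of 2.5 kcal/mol for the gap by which the difluoromethyl member would lie below the other, both barriers taken in electronic energy above the separated molecules at ωB97M-V/def2-TZVP//B3LYP-D3(BJ)/def2-SVP in the gas phase, came out 0.4 kcal/mol too large, which counts as a hit. Going from one member to the other, the barrier in electronic energy above the separated molecules at ωB97M-V/def2-TZVP//B3LYP-D3(BJ)/def2-SVP in the gas phase of the oxazol-2-yl member lies 2.1 kcal/mol above that of the difluoromethyl member.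

Now turn to the transition states. Each is exo, and in each the reacting atoms form a ring of six atoms. The bond orders are of Wiberg's kind, in the IAO basis and the charges are IAO charges, at B3LYP-D3(BJ)/def2-SVP. The varied group stands on C2. The bonds to ask about are C8-C2, which ends on that carbon, and then C7-O4, which closes the ring through O4. Taking these bonds and the atoms at their ends, the two members are about the same in the mean share of their change in bond order that the two forming bonds have made, the charge on C8, the charge on C7, the charge on C2 and the charge on O4, all at the transition state.

Next, ask how evenly the two forming bonds change: the synchronicity at the transition state of the difluoromethyl member, 0.84, is smaller than that at the transition state of the oxazol-2-yl member, 0.94.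

At the end of the step stand the two products, `COC[C@H]1C=C[C@@H](C)O[C@@H]1C(F)F` and `COC[C@H]1C=C[C@@H](C)O[C@@H]1c1ncco1`, and the reaction energy in electronic energy between the separate, relaxed molecules of the two sides at ωB97M-V/def2-TZVP//B3LYP-D3(BJ)/def2-SVP in the gas phase for the difluoromethyl member, -34.6 kcal/mol, is lower than that for the oxazol-2-yl member, -30.5 kcal/mol.

Finally, set the gap you saw above beside this pair: the barrier in electronic energy above the separated molecules at B3LYP-D3(BJ)/def2-SVP in the gas phase for the oxazol-2-yl member, 14.8 kcal/mol, is higher than that for the difluoromethyl member, 9.2 kcal/mol.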